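`Fc1ccc([C:4]#[N+:5][O-:6])cc1.COC(=O)[C:2]#[C:8]C(F)(F)F`

The bonds to be made are C4-C2 and O6-C8, in the reaction `Fc1ccc([C:4]#[N+:5][O-:6])cc1.COC(=O)[C:2]#[C:8]C(F)(F)F>>COC(=O)[c:2]1[c:4](-c2ccc(F)cc2)[n:5][o:6][c:8]1C(F)(F)F`. As drawn, from left to right, this step is a 1,3-dipolar cycloaddition of a nitrile oxide to an alkyne.

What does the molecule on the left bring? It is the nitrile oxide, a chain of three atoms, C4, N5 and O6. C4-N5 is drawn as a triple bond, N5 bears a formal positive charge and O6 a formal negative charge. C4 carries a phenyl ring, and that ring has a fluorine at the para position.

What does its partner bring? It is the alkyne, with a triple bond between C2 and C8. C2 carries the methyl ester group through the carbonyl carbon of that group. C8 carries the trifluoromethyl group.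

Which ends meet? The carbon end of the nitrile oxide, C4, bonds to C2, the alkyne carbon with the ester group. The oxygen end, O6, bonds to C8, the alkyne carbon with the trifluoromethyl group.

What is gone on the product side? No bond breaks as drawn. C4-N5 and C2-C8, each drawn triple on the left, stand as ring bonds in the product.

What stands on the right, then? It is one molecule with a ring of five atoms, running C2, C4, N5, O6, C8 and back to C2. The ring holds three carbons, one nitrogen and one oxygen, with the nitrogen and the oxygen as neighbours. The formal charges of the nitrile oxide are gone, and the product is neutral as drawn.

A reaction energy is the difference between the separate, relaxed molecules of the two sides; the geometries come from B3LYP-D3(BJ)/def2-SVP and stay the same at both levels; the energies are electronic, in the gas phase. This step's reaction energy is -82.5 kcal/mol at M06-2X/def2-TZVP and -87.6 kcal/mol at ωB97M-V/def2-TZVP: the reaction energy shifts by -5.1 kcal/mol. Over 231 counted steps of this class, the median shift is -4.8 kcal/mol, with eight of ten between -5.4 kcal/mol and -3.9 kcal/mol; among those counted, this step lies inside that span. As to a further step of the class, the estimate of the reaction energy at ωB97M-V/def2-TZVP is the value at M06-2X/def2-TZVP less 4.8 kcal/mol, allowing 0.9 kcal/mol, as far as that span reaches from the median; that margin is on the change of level alone. On this step: -82.5 kcal/mol less 4.8 kcal/mol gives -87.3 kcal/mol, where ωB97M-V/def2-TZVP gives -87.6 kcal/mol, 0.3 kcal/mol away, inside the margin.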